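I start with what is drawn. The reactant is `C[C@H:3]([C:4]#[N:6])[CH:5]=[O:7]`. C3 is a stereocentre. It bears a methyl group, a hydrogen, the cyano group through C4, and the formyl group through C5. C4 is triply bonded to N6. C5 is doubly bonded to O7 and bears a hydrogen.

Now the product, `C[C@@H:3]1[N:6]=[C:4]1[O+:7]=[CH-:5]`. C3, N6 and C4 sit in a three-membered ring. O7 hangs on C4 and carries a formal positive charge. C5 is attached to O7 alone among the heavy atoms and carries a formal negative charge.

I list the changes. C3-N6 forms, which closes the small ring. O7-C4 forms. C3-C5 breaks, so the formyl carbon leaves C3. C4-N6 is a triple bond in the reactant and a double bond in the product. I commit to that list: two bonds made, one bond broken, all in the same step.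

What do the reacting atoms look like at the saddle point? There they form a ring of five atoms: C3, C4, N6, C5 and O7.

Next I need energies, and a convention comes with them. For everything below, barriers are counted from the minimum at the reactant end of the path; unless something else is named they are given in electronic energy, in the gas phase, at B3LYP-D3(BJ)/def2-SVP. The saddle point and the minima on both sides were optimised at that level, and the other levels are single points on those geometries.

How high is the climb, and how does the number move from one level to the next? The calculation gives a barrier of 118.9 kcal/mol in electronic energy above the minimum at the reactant end of the path at B3LYP-D3(BJ)/def2-SVP in the gas phase. Between the ends it gives a reaction energy of 105.9 kcal/mol in electronic energy between the minima at the two ends of the path at B3LYP-D3(BJ)/def2-SVP in the gas phase.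

I take away the dispersion term and keep the rest. The calculation then gives a barrier of 118.7 kcal/mol in electronic energy above the minimum at the reactant end of the path at B3LYP/def2-SVP//B3LYP-D3(BJ)/def2-SVP in the gas phase. As for the term itself, at B3LYP-D3(BJ)/def2-SVP, in electronic energy, the D3(BJ) dispersion term moves the barrier, counted from the minimum at the reactant end of the path, by 0.2 kcal/mol, which counts as about the same. The ends are now separated by a reaction energy of 104.9 kcal/mol in electronic energy between the minima at the two ends of the path at B3LYP/def2-SVP//B3LYP-D3(BJ)/def2-SVP in the gas phase.

Then the remaining level. The calculation gives a barrier of 122.3 kcal/mol in electronic energy above the minimum at the reactant end of the path at ωB97M-V/def2-TZVP//B3LYP-D3(BJ)/def2-SVP in the gas phase. It also gives a reaction energy of 104.2 kcal/mol in electronic energy between the minima at the two ends of the path at ωB97M-V/def2-TZVP//B3LYP-D3(BJ)/def2-SVP in the gas phase. Against the geometry's own level, in electronic energy in the gas phase, the change from B3LYP-D3(BJ)/def2-SVP to ωB97M-V/def2-TZVP//B3LYP-D3(BJ)/def2-SVP raises the barrier, counted from the minimum at the reactant end of the path, by 3.4 kcal/mol.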